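`C/[N:8]=[C:5](\N)N[NH:7][C:4](=O)O`

Four atoms, C4, N7, C5 and N8, make up the ring at the saddle point of the step `C/[N:8]=[C:5](\N)N[NH:7][C:4](=O)O>>C[N:8]([C:4](=O)O)[C:5]1(N)N[NH:7]1`. This step is classed by the bonds that change in it: two carbon-nitrogen bonds form, a carbon-nitrogen bond breaks and a carbon-nitrogen double bond becomes a single bond; the other members are steps that start from one molecule, taken from a public data set and computed anew, that share this pattern. The class takes in which changing bonds share an atom and leaves out all else in a structure; in size the members go up to 10 non-hydrogen atoms. The reactant is an open chain. C5 is the carbon of a guanidine unit: it carries three nitrogens, namely N8 by a double bond, an amino group, and by a single bond the inner nitrogen of a hydrazine link. N8 bears a methyl group. The second nitrogen of the link is N7, which bears one hydrogen and C4. C4 is the carbon of a carboxyl group, with a carbonyl oxygen and a hydroxyl group on it. In the step N7-C4 breaks, and the new bond C4-N8 joins the carboxyl carbon to N8. N7-C5 forms, and C5-N8 drops to a single bond. The product holds a three-membered ring of C5, N7 and the inner nitrogen of the former link, with one hydrogen on each ring nitrogen. Outside that ring C5 bears the amino group and N8, and N8 is now a tertiary nitrogen bearing the methyl group, C4 and C5. B3LYP-D3(BJ)/def2-SVP, gas phase, for energies, geometries and harmonic frequencies alike; in this class one molecule passes through the saddle point, and both barriers count from the minimum at the reactant end of the path. Vibrations keep half a quantum each even at absolute zero: the zero-point energy; its change on the way to the saddle point goes into the barrier. With zero-point energy the barrier of this step reads 63.8 kcal/mol, in electronic energy 65.3 kcal/mol: they differ by the correction, -1.5 kcal/mol. In the 97 steps counted for this class the median correction is -1.9 kcal/mol, four in five from -3.4 kcal/mol to -1.0 kcal/mol; this step's correction lies inside that range. With only the electronic barrier of a further step in hand: take off 1.9 kcal/mol, keep 1.5 kcal/mol as margin; at least four of five counted steps lay inside. Applied here the rule yields 63.4 kcal/mol, the calculation 63.8 kcal/mol; that leaves 0.4 kcal/mol, which is inside the margin.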